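`COC[C:6]#[N+:3][S-:1].FC(F)(F)[C:9]#[CH:8]`

The bonds C6-C9 and S1-C8 have to be made in `COC[C:6]#[N+:3][S-:1].FC(F)(F)[C:9]#[CH:8]>>COC[c:6]1[n:3][s:1][cH:8][c:9]1C(F)(F)F`.

As drawn, from left to right, this step is a 1,3-dipolar cycloaddition of a nitrile sulfide to an alkyne.

What are the two molecules on the left? The nitrile sulfide `COC[C:6]#[N+:3][S-:1]` has a chain of three atoms, C6, N3 and S1. C6 is joined to N3 by a triple bond, and N3 to S1 by a single bond; N3 carries a formal positive charge and S1 a formal negative charge. The alkyne `[CH:8]#[C:9]C(F)(F)F` has a triple bond between C9 and C8.

What sits at the reacting atoms? C6 carries a methoxymethyl group. C9 carries a trifluoromethyl group, and C8 carries a hydrogen. S1 has N3 as its one neighbour.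

What stands on the right? The product `COC[c:6]1[n:3][s:1][cH:8][c:9]1C(F)(F)F` is one neutral molecule with a five-membered ring. In that ring, S1 lies between N3 and C8, and C6 lies between N3 and C9. C6-C9 closes one side of the ring, and S1-C8 closes the other.

What is gone? No bond breaks as drawn. C6-N3 and C9-C8, triple bonds on the left, are ring bonds on the right, and the formal charges on N3 and S1 are gone.

A reaction energy is the difference between the separate, relaxed molecules of the two sides; the geometries come from B3LYP-D3(BJ)/def2-SVP and stay the same at both levels; all energies are electronic energies in the gas phase.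

This step's reaction energy reads -82.3 kcal/mol at B3LYP/def2-SVP and -90.2 kcal/mol at B3LYP-D3(BJ)/def2-SVP; that is a shift of -7.9 kcal/mol.

For this class (396 counted steps), the same change of level shifts the reaction energy by -8.8 kcal/mol in the median, by -10.6 kcal/mol to -7.0 kcal/mol in eight of ten; this step, one of those counted, lies inside that span.

As to a further step of the class, its reaction energy at B3LYP/def2-SVP less 8.8 kcal/mol stands for the one at B3LYP-D3(BJ)/def2-SVP, give or take 1.8 kcal/mol (how far that span reaches from its median); that margin is on the change of level alone.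

On this step: -82.3 kcal/mol less 8.8 kcal/mol gives -91.1 kcal/mol; the calculation at B3LYP-D3(BJ)/def2-SVP has -90.2 kcal/mol, a gap of 0.9 kcal/mol, inside the margin.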